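In `[CH:1]#[N+:6][NH-:2].O=[N+]([O-])/[CH:4]=[CH:9]/C1CC1>>O=[N+]([O-])[C@H:4]1[NH:2][N:6]=[CH:1][C@@H:9]1C1CC1` two bonds have to be made, C1-C9 and N2-C4, and the drawn structures show none broken outright. As drawn, from left to right, this step is a 1,3-dipolar cycloaddition of a nitrile imine to an alkene. The nitrile imine `[CH:1]#[N+:6][NH-:2]` is a chain of three heavy atoms, C1, N6 and N2. C1 is a terminal carbon that carries one hydrogen and is joined to N6 by a triple bond. N6 carries a positive formal charge and no hydrogen, and it links C1 to N2. N2 carries one hydrogen and a negative formal charge. The two ends of this chain, C1 and N2, are its reacting ends. The alkene `O=[N+]([O-])/[CH:4]=[CH:9]/C1CC1` has its double bond between C4 and C9. C4 bears a hydrogen and a nitro group. C9 bears a hydrogen and a cyclopropyl group, a ring of three carbons that is present unchanged on both sides of the reaction as drawn. The nitro group and the cyclopropyl group stand on opposite sides of the double bond. The new bonds pair the carbon end of the chain with the carbon bearing the cyclopropyl group, and the nitrogen end with the carbon bearing the nitro group. C1-N6 drops to a double bond, and C9-C4 drops to a single bond. The product `O=[N+]([O-])[C@H:4]1[NH:2][N:6]=[CH:1][C@@H:9]1C1CC1` is a five-membered ring with the atoms C4, N2, N6, C1 and C9 in that order. N2 is now a neutral ring nitrogen with its hydrogen, and the formal charges of the chain are gone. C4 and C9 are stereocentres as drawn. The geometries come from B3LYP-D3(BJ)/def2-SVP; the barriers, electronic energies in the gas phase, count from the complex of the two partners. The two molecules first bind to a complex that lies 5.3 kcal/mol below them at B3LYP/def2-SVP; from the separated molecules the saddle point stands at 8.6 kcal/mol: the barriers here count from the complex, where the climb starts. One caution: in a basis of this size each partner borrows the other's basis functions once the two are close, which lowers the complex and the transition state by a few kcal/mol against the separated molecules (basis-set superposition). This step's barrier reads 13.9 kcal/mol at B3LYP/def2-SVP and 11.1 kcal/mol at B3LYP-D3(BJ)/def2-SVP, a move by -2.8 kcal/mol. Among the 285 steps of its class computed alike the median move is -2.2 kcal/mol; between -3.2 kcal/mol and -1.2 kcal/mol lie eight of ten: this step lies inside that span. In eight of ten or more of these steps the class's median, added to the barrier at B3LYP/def2-SVP, gave the barrier at B3LYP-D3(BJ)/def2-SVP to within 1.0 kcal/mol: on a next step of the class computed alike allow for that much. For this step too the sum came within the allowance: 11.7 kcal/mol, 0.6 kcal/mol from its barrier at B3LYP-D3(BJ)/def2-SVP; taken as it is, the barrier at B3LYP/def2-SVP misses that at B3LYP-D3(BJ)/def2-SVP by 2.8 kcal/mol; this step is one of the 285 steps counted.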